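The 4-bromophenyl member: `C[C:3]1([C:7](=O)c2ccc(Br)cc2)[CH:8]=[CH:9][CH:6]=[CH:1]1>>C[C:3]1=[CH:1][CH:6]=[CH:9][C@@H:8]1[C:7](=O)c1ccc(Br)cc1`

The trifluoromethyl member: `C[C:3]1([C:7](=O)C(F)(F)F)[CH:8]=[CH:9][CH:6]=[CH:1]1>>C[C:3]1=[CH:1][CH:6]=[CH:9][C@@H:8]1[C:7](=O)C(F)(F)F`

Read from left to right, both reactions drawn here are of one class: each is a [1,5]-sigmatropic shift of an acyl group around a cyclopentadiene ring.

Same in both: a five-membered carbon ring, running C3, C8, C9, C6, C1 and back to C3. C3 is the one saturated ring carbon and holds a methyl group and the ketone carbon C7. The ring's two double bonds are C8-C9 and C6-C1, and each of those four carbons carries one hydrogen.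

The bond changes are the same too. C7-C8 forms and C7-C3 breaks, so the acyl group passes from C3 to its ring neighbour C8, with C7 keeping its oxygen. C3-C1 rises to a double bond, and so does C9-C6. C8-C9 drops to a single bond, and so does C6-C1.

What differs is the one group on C7, the substituent that is neither the oxygen nor the ring. The 4-bromophenyl member has a benzene ring there, joined to C7 through one ring carbon, with bromine at the para position. The trifluoromethyl member has a carbon bearing three fluorines there. Either way the group sits directly on C7, the atom that gains one bond and loses another in this shift.

Each product is a cyclopentadiene again, with the saturated ring carbon now at C8, which holds hydrogen and the acyl group, and the methyl-bearing C3 next to it as a doubly bonded ring carbon.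

A gap is called only where it is larger than 1.0 kcal/mol; no structure is optimised anew for either level: the geometries are those of B3LYP-D3(BJ)/def2-SVP; for either member a barrier is the height above the reactant at its lowest located minimum; electronic energy and the gas phase apply to every barrier here.

The 4-bromophenyl member's barrier stands at 21.0 kcal/mol and the trifluoromethyl member's at 21.4 kcal/mol at B3LYP-D3(BJ)/def2-SVP: the two lie 0.4 kcal/mol apart, too close to call.

At ωB97M-V/def2-TZVP the calculation gives 22.4 kcal/mol for the 4-bromophenyl member and 24.3 kcal/mol for the trifluoromethyl member, a gap of 1.9 kcal/mol with the 4-bromophenyl member as the lower.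

Between B3LYP-D3(BJ)/def2-SVP and ωB97M-V/def2-TZVP the two barriers move by +1.4 kcal/mol (the 4-bromophenyl member) and +2.9 kcal/mol (the trifluoromethyl member): the gap (the trifluoromethyl member's barrier less the 4-bromophenyl member's) goes from +0.4 kcal/mol to +1.9 kcal/mol and so moves by 1.5 kcal/mol.

Among 119 counted pairs that 98 reactions of the class form, a barrier's move has a median size of 1.3 kcal/mol, a gap's move one of 0.4 kcal/mol, and eight of ten gaps move by no more than 0.8 kcal/mol; taken over the 33 pairs whose gap is called at B3LYP-D3(BJ)/def2-SVP: the same order at ωB97M-V/def2-TZVP in 23, the other order in none, too close to call in 10; this pair is one of those counted.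

Should a further pair of this class come up, the gap at B3LYP-D3(BJ)/def2-SVP stands for the gap at ωB97M-V/def2-TZVP, give or take 0.8 kcal/mol in eight cases of ten; a barrier by itself moves by 1.3 kcal/mol in the median, at least twice as far as a gap (0.4 kcal/mol); what is counted is what the change of level does to a pair's gap, not the error of either level.

Here the gap moves by 1.5 kcal/mol, which is beyond the allowance of 0.8 kcal/mol; and an order that cannot be called at B3LYP-D3(BJ)/def2-SVP is called at ωB97M-V/def2-TZVP: the lower barrier is the 4-bromophenyl member's.

How often such an estimate holds was counted on some computed cases of the class; for further cases it may hold less often.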